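Three bonds have to be made or broken in `COC(=O)c1ccc([S@@:7](=[O:1])[S:9][CH3:4])cc1>>COC(=O)c1ccc([S:7][OH:1])cc1.[S:9]=[CH2:4]`: H4-O1, H4-C4 and S9-S7. The step drawn here, read from left to right, is a syn elimination of a thiosulfinate over five centres, giving a thiocarbonyl compound and a sulfenic acid.

The five centres are H4, C4, S9, S7 and O1. The reactant, `COC(=O)c1ccc([S@@:7](=[O:1])[S:9][CH3:4])cc1`, is a methyl benzoate whose ring bears a thiosulfinate unit para to the ester group. In that unit S7 is the sulfur attached to the ring, and it is drawn as a stereocentre with a defined configuration. O1 is double-bonded to S7 and carries no hydrogen. S9 is the second sulfur and carries the methyl carbon C4, and H4 is one of the hydrogens on that carbon. H4-O1 is the one new bond, while H4-C4 and S9-S7 are lost. C4-S9 rises to a double bond. The sulfur-oxygen link between S7 and O1, double on the left, is drawn single on the right. The sulfenic acid `COC(=O)c1ccc([S:7][OH:1])cc1` has S7 bonded to O1 and O1 bonded to the former H4, and its drawing carries no stereo mark at S7. The thiocarbonyl compound `[CH2:4]=[S:9]` contains C4 and S9, with S9 as its terminal atom. The drawing puts no formal charge on any atom of either side.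

The class is one in which one molecule becomes two; geometries, harmonic frequencies and energies are all computed at B3LYP-D3(BJ)/def2-SVP in the gas phase; each reaction energy is the difference between the separate, relaxed molecules of the two sides: what the product side has, less what the reactant side has; each species counts as an ideal gas at 1 atm, 298.15 K. A correction of -13.5 kcal/mol leads from this step's reaction energy of 19.7 kcal/mol in electronic energy to 6.2 kcal/mol in free energy. By itself the entropy term is -11.4 kcal/mol: each of the two products has translation and rotation of its own, where the one reactant had a single share; the remaining -2.1 kcal/mol of the correction comes from zero-point energy and thermal enthalpy. Over all 8,144 computed steps in which one molecule becomes two, whatever their class, none larger than 24 non-hydrogen atoms, the median of the corrections is -15.1 kcal/mol and four in five fall between -17.1 kcal/mol and -13.3 kcal/mol; for a similar step of a class not counted here: take 15.1 kcal/mol off its electronic reaction energy; margin 2.0 kcal/mol. The margin is too narrow for some kinds of splitting, though, which take off about 18 kcal/mol. Set apart as this class, 83 counted steps show a median correction of -14.2 kcal/mol, with -15.4 kcal/mol to -13.5 kcal/mol for four in five; the step told here stands at the upper end of that range. On a further step of the class the estimate of the reaction energy in free energy is its electronic reaction energy less 14.2 kcal/mol, give or take 1.2 kcal/mol, that range's farthest reach from its median; the margins told here describe the correction's spread, not the reaction energy's accuracy. This step by the coarser rule: 4.6 kcal/mol, against 6.2 kcal/mol from the calculation, a gap of 1.6 kcal/mol, inside that rule's margin of 2.0 kcal/mol. The class's rule on this step: 19.7 kcal/mol less 14.2 kcal/mol gives 5.5 kcal/mol, 0.7 kcal/mol from the computed 6.2 kcal/mol, inside the class's margin of 1.2 kcal/mol; of the two the class's rule lands nearer.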